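Let us put the step on the board: `CC(=O)N(C)[C:5]1=[C:4](C)[CH2:9]S[CH2:6]1>>CC(=O)N(C)[c:5]1[c:4](C)[cH:9]s[cH:6]1.[H][H]`. On the left we have a five-membered ring with one sulfur atom and four carbons. C6 and C9 flank the sulfur atom, and each of them is a ring methylene carbon. One hydrogen on each is named after its carbon: H6 sits on C6 and H9 sits on C9. Next to C6 stands C5, which bears the amide nitrogen; that nitrogen also carries a methyl group and an acetyl group. Next to C9 stands C4, which bears a methyl group. C4 and C5 are joined by the one ring double bond as drawn. So the two ends of the ring differ: C6 has the carbon with the amide nitrogen beside it, C9 the carbon with the methyl group. On the right of the arrow the same two substituents stand on a thiophene ring, and H6 and H9 have left as one molecule.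

As drawn, from left to right, this step is a loss of dihydrogen from a five-membered ring (a 1,4-elimination across the ring).

Reading the two sides against each other, H9-H6 is the new bond, and H9-C9 and C6-H6 are lost. That makes two bonds to break and one to form.

Let us fix our terms for the numbers. The setting, unless another is named: electronic energy, B3LYP-D3(BJ)/def2-SVP, the gas phase, with a barrier measured from the minimum at the reactant end of the path. By bond order is meant the Wiberg bond order in the IAO basis, by charge the IAO charge.

Our eyes go to H9-H6, H9-C9 and C6-H6. In the calculation, the point at 3% of the stretch of the path in which the bonds change has an electronic energy at B3LYP-D3(BJ)/def2-SVP in the gas phase of 29.9 kcal/mol above the minimum at the reactant end of the path, with 1.57 Å for H9-H6 (bond order 0.05), 1.20 Å for H9-C9 (0.87), 1.20 Å for C6-H6 (0.87).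

Where does the transition state lie? The transition state lies at 37% of the stretch of the path in which the bonds change. How far have the bond changes come there? Judged by how far the bond changes have come at the transition state, 50% on average (under 40% early, over 60% late), the transition state is central; the per cent of the stretch says where it lies on the way, which is another measure. How high is the climb? The climb comes out as a 59.7 kcal/mol barrier above the minimum at the reactant end of the path, in electronic energy at B3LYP-D3(BJ)/def2-SVP in the gas phase. Beside that stands a 63.4 kcal/mol barrier above the minimum at the reactant end of the path, in electronic energy at ωB97M-V/def2-TZVP//B3LYP-D3(BJ)/def2-SVP in the gas phase.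

Do C6-H6 and H9-C9 change together, or one after the other? Along the path C6-H6 and H9-C9 change together. How far along is each of the two at the transition state? C6-H6 and H9-C9 are about equally far along at the transition state. Where does each reach the midpoint of its change? C6-H6 reaches half of its change at 36% of the stretch of the path in which the bonds change, and H9-C9 reaches half of its change at 36% of that stretch. The path has a single stage.

We return to H9-H6, H9-C9 and C6-H6 beyond the transition state. The point at 49% of the stretch of the path in which the bonds change has an electronic energy at B3LYP-D3(BJ)/def2-SVP in the gas phase of 57.4 kcal/mol above the minimum at the reactant end of the path, with 0.90 Å for H9-H6 (bond order 0.64), 1.67 Å for H9-C9 (0.28), 1.67 Å for C6-H6 (0.27). From the point at 49% of that stretch the energy has 42.9 kcal/mol yet to fall to the minimum at the product end of the path. The step has a 14.5 kcal/mol reaction energy between the minima at the two ends of the path, in electronic energy at B3LYP-D3(BJ)/def2-SVP in the gas phase.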